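Two bonds have to break in `C[C:3]1=[CH:10][C@H:2]2[CH2:7][CH2:5][C@@H:9]1[C:4](C#N)=[C:6]2C>>C[c:3]1[cH:9][c:4](C#N)[c:6](C)[cH:2][cH:10]1.[CH2:5]=[CH2:7]`: C2-C7 and C9-C5. Both tie the C5-C7 bridge to the rest of the molecule. The step drawn here, read from left to right, is a retro-Diels-Alder loss of an alkene from a bicyclooctadiene to an arene.

In the drawing, C2 and C9 are the two bridgeheads, and three two-carbon bridges run between them. One bridge is the double-bonded pair C10 and C3, with a methyl group on C3. Another is the double-bonded pair C6 and C4, with a methyl group on C6 and the cyano group on C4. The third is the plain pair of methylene carbons, C7 and C5, with C7 attached to C2 and C5 attached to C9. Cut those two attachments and the bridge leaves as ethylene, so C5-C7 rises to a double bond. The other six carbons, C2, C10, C3, C9, C4 and C6, stay behind in one six-membered ring, and that ring is the arene on the right of the drawing, carrying the cyano group and two methyl groups. Within it, C2-C10, C2-C6, C3-C9 and C9-C4 gain double-bond character. Anyone planning to release an arene this way wants to know where the hard part of the path lies and what it costs.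

Two conventions come with the numbers. Here, unless something else is named, an energy here is an electronic energy at B3LYP-D3(BJ)/def2-SVP in the gas phase, and a barrier is counted from the minimum at the reactant end of the path. Also, bond orders are Wiberg bond orders in the IAO basis.

Look at the attachments of the bridge at C2 and C9: 1% of the way along the stretch of the path in which the bonds change the electronic energy at B3LYP-D3(BJ)/def2-SVP in the gas phase lies 6.5 kcal/mol above the minimum at the reactant end of the path; C2-C7 measures 1.70 Å (bond order 0.89), C9-C5 measures 1.65 Å (0.92).

Where does the transition state lie?

The transition state is reached at 46% of the stretch of the path in which the bonds change.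

How high is the climb to it?

The calculation gives a barrier of 31.8 kcal/mol in electronic energy above the minimum at the reactant end of the path at B3LYP-D3(BJ)/def2-SVP in the gas phase. Beside it stands a barrier of 37.8 kcal/mol in electronic energy above the minimum at the reactant end of the path at ωB97M-V/def2-TZVP//B3LYP-D3(BJ)/def2-SVP in the gas phase.

How far have the two breaking bonds come at that point?

Early or late is judged here by the bond orders: on average the two breaking bonds have come 52% of their way at the transition state (early under 40%, late over 60%), which makes it central; the place on the way, in per cent of the stretch, is a second measure.

Now back to C2-C7 and C9-C5 at the top of the climb: 46% of the way along the stretch of the path in which the bonds change the electronic energy at B3LYP-D3(BJ)/def2-SVP in the gas phase lies 31.8 kcal/mol above the minimum at the reactant end of the path; C2-C7 measures 2.15 Å (bond order 0.44), C9-C5 measures 2.09 Å (0.48).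

The point at 46% of that stretch is not the path's end: its energy stands 31.4 kcal/mol above the minimum at the product end of the path. The step as a whole comes to a reaction energy of 0.4 kcal/mol in electronic energy between the minima at the two ends of the path at B3LYP-D3(BJ)/def2-SVP in the gas phase.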